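Two partners meet in `CO[CH:2]=[C:7]=O.CC(C)(C)OC[CH:6]=[O:3]>>CO[C@H:2]1[C:7](=O)[O:3][C@H:6]1COC(C)(C)C`. A methoxy group sits on C2, the terminal carbon of the ketene, and the neighbouring C7 carries the ketene oxygen. The aldehyde carbon C6 bears a tert-butoxymethyl group, and its oxygen is O3. As drawn, from left to right, this step is a [2+2] cycloaddition of a ketene with a carbonyl compound to a beta-lactone. Two bonds form, C2-C6 and C7-O3. C2-C7 and C6-O3 each drop to a single bond. The product is a four-membered lactone.

The forecaster reasoned that a closure with no Lewis acid to activate the aldehyde carbonyl should be sluggish. It reasoned that the methoxy group should raise the electron density at C2 and so make that carbon a better nucleophile toward C6, but this premise is mistaken: the methoxy group pushes pi density toward the far carbon, C7, and it is the ketene oxygen that raises the density at C2. The tert-butoxymethyl group was thought to have little electronic effect. The barrier was expected to fall somewhat below what a bare ketene and a bare aldehyde would need. The forecaster argued that trading two pi bonds for two sigma bonds should be strongly favourable. It also reasoned that the small ring should cost energy and partly compromise the ester conjugation. The methoxy group was expected to give up some conjugation on the saturation of C2. The closure was therefore expected to be clearly downhill but not enormously so.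

What follows is electronic energy at ωB97M-V/def2-TZVP on geometries from B3LYP-D3(BJ)/def2-SVP in the gas phase wherever nothing else is named, with each barrier counted from the separated molecules. The calculation places the saddle point behind a barrier in electronic energy above the separated molecules at ωB97M-V/def2-TZVP//B3LYP-D3(BJ)/def2-SVP in the gas phase that comes to 11.7 kcal/mol. The blind forecast of 33.0 kcal/mol for the barrier in electronic energy above the separated molecules at ωB97M-V/def2-TZVP//B3LYP-D3(BJ)/def2-SVP in the gas phase came out 21.3 kcal/mol too high.

The complex that the two partners form offers another starting point, and from it the same saddle point stands behind a barrier in electronic energy above the complex of the two partners at ωB97M-V/def2-TZVP//B3LYP-D3(BJ)/def2-SVP in the gas phase that comes to 17.0 kcal/mol. The separation of the two zeros can also be stated directly: counted from the complex of the two partners the barrier in electronic energy at B3LYP-D3(BJ)/def2-SVP in the gas phase is 8.3 kcal/mol higher than counted from the separated molecules. One caution: in a basis of this size each partner borrows the other's basis functions once the two are close, which lowers the complex and the transition state by a few kcal/mol against the separated molecules (basis-set superposition).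

The level of theory is the next thing to vary, with the structures left as they are. With the saddle point and the minima on both sides kept as optimised at B3LYP-D3(BJ)/def2-SVP, the barrier in electronic energy above the separated molecules in the gas phase comes to 6.5 kcal/mol at B3LYP-D3(BJ)/def2-SVP, 5.5 kcal/mol at PBE0-D3(BJ)/def2-SVP, 7.8 kcal/mol at PBE0-D3(BJ)/def2-TZVP, 13.9 kcal/mol at ωB97X-D/def2-TZVP and 11.7 kcal/mol at ωB97M-V/def2-TZVP. Against the level of the geometries, in electronic energy in the gas phase, the change from B3LYP-D3(BJ)/def2-SVP to PBE0-D3(BJ)/def2-TZVP//B3LYP-D3(BJ)/def2-SVP raises the barrier, counted from the separated molecules, by 1.3 kcal/mol. Likewise, in electronic energy in the gas phase, the change from B3LYP-D3(BJ)/def2-SVP to ωB97X-D/def2-TZVP//B3LYP-D3(BJ)/def2-SVP raises the barrier, counted from the separated molecules, by 7.4 kcal/mol.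

Continuum solvent comes last. Going from the gas phase to a conductor-like polarizable continuum model of acetonitrile at B3LYP-D3(BJ)/def2-SVP, in electronic energy, raises the barrier, counted from the separated molecules, by 1.4 kcal/mol, and going from the gas phase to the SMD (solvation model based on density) continuum model of acetonitrile at B3LYP-D3(BJ)/def2-SVP, in electronic energy, raises the barrier, counted from the separated molecules, by 1.1 kcal/mol. For the second solvent, going from the gas phase to a conductor-like polarizable continuum model of toluene at B3LYP-D3(BJ)/def2-SVP, in electronic energy, moves the barrier, counted from the separated molecules, by 0.8 kcal/mol, which counts as about the same, and going from the gas phase to the SMD (solvation model based on density) continuum model of toluene at B3LYP-D3(BJ)/def2-SVP, in electronic energy, moves the barrier, counted from the separated molecules, by 0.9 kcal/mol, which counts as about the same.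

The step leads on to the lactone. The path ends with a -32.5 kcal/mol reaction energy in electronic energy between the minima at the two ends of the path at B3LYP-D3(BJ)/def2-SVP in the gas phase. The same minima give a -35.7 kcal/mol reaction energy in electronic energy between the minima at the two ends of the path at ωB97M-V/def2-TZVP//B3LYP-D3(BJ)/def2-SVP in the gas phase. The separate molecules give a -44.3 kcal/mol reaction energy in electronic energy between the separate, relaxed molecules of the two sides at ωB97M-V/def2-TZVP//B3LYP-D3(BJ)/def2-SVP in the gas phase. The blind forecast of -22.0 kcal/mol for the reaction energy in electronic energy between the separate, relaxed molecules of the two sides at ωB97M-V/def2-TZVP//B3LYP-D3(BJ)/def2-SVP in the gas phase came out 22.3 kcal/mol too high.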